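`CC(=O)OC[S@:9]([CH2:7][CH:4]=[CH2:8])=[N:3]C(C)=O`

Bonds to make and break, C8-N3 and C7-S9, read straight off `CC(=O)OC[S@:9]([CH2:7][CH:4]=[CH2:8])=[N:3]C(C)=O>>CC(=O)OC[S:9][N:3](C(C)=O)[CH2:8][CH:4]=[CH2:7]`. As drawn, from left to right, this step is a [2,3] rearrangement of an allyl sulfilimine to an N-allyl sulfenamide. Left side, for my own reference: S9 is a stereocentre with three partners, namely the allyl chain through C7, an acetoxymethyl group through its methylene carbon, and N3 through a drawn double bond. N3 also bears an acetyl group. The allyl chain runs from the methylene C7 through the methine C4 to the methylene end C8, with the drawn double bond between C4 and C8. Now the changes: C8-N3 forms, joining that methylene end to nitrogen. C7-S9 breaks, freeing C7 from sulfur. C4-C7 rises to a double bond, and C8-C4 drops to a single bond. Right side: N3 has three single bonds, to C8, to S9 and to the acetyl carbon. S9 has two partners, N3 and the acetoxymethyl group, and the sulfur-nitrogen bond is drawn single. The stereocentre at sulfur is gone. Every barrier is taken from the reactant at its lowest located minimum; the geometries are those optimised in the gas phase, and a solvent model enters by single-point energies on them; barriers are told in electronic energy, at B3LYP-D3(BJ)/def2-SVP. For this step a barrier of 13.9 kcal/mol in a conductor-like polarizable continuum model of acetonitrile stands beside one of 13.1 kcal/mol in the SMD (solvation model based on density) continuum model of acetonitrile, and the shift is -0.8 kcal/mol. Across the 43 steps counted in this class, the shifts centre on a median of -0.7 kcal/mol, with eight of ten inside -0.8 kcal/mol to -0.4 kcal/mol; this step belongs to those counted and lies at the lower edge of that span. For a further step that belongs to this class, take 0.7 kcal/mol off its barrier in the conductor-like model of acetonitrile to estimate the one in the SMD model of acetonitrile, in most cases within 0.3 kcal/mol, the farthest that the span runs from its median; the margin speaks of the shift alone and leaves open whether either model is right. For the step at hand, 13.9 kcal/mol less 0.7 kcal/mol gives 13.2 kcal/mol; in the SMD model of acetonitrile the calculation finds 13.1 kcal/mol; the two lie 0.1 kcal/mol apart, inside the margin; without the 0.7 kcal/mol of the rule the gap is 0.8 kcal/mol.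

How often such an estimate holds was counted on some computed cases of the class; for further cases it may hold less often.

On the same geometries the more reliable ωB97M-V/def2-TZVP puts this step's gas-phase barrier 9.3 kcal/mol higher than B3LYP-D3(BJ)/def2-SVP does.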